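The structures come first: `Br[c:4]1o[cH:7][cH:3][cH:8]1.N#Cc1cccc([CH:1]=[O:6])c1>>N#Cc1cccc([C@@H:1]2[C@H:7]3O[C@:4](Br)([CH:8]=[CH:3]3)[O:6]2)c1`. On the left, C4 of the furan ring carries the bromine and stands next to the ring oxygen, while C7, on the other side of that oxygen, carries a hydrogen. C1 is the aldehyde carbon, double-bonded to O6 and attached to a benzene ring with a cyano group in the meta position. On the right, two new bonds have formed, C7-C1 and C4-O6. C1-O6 drops to a single bond, and C3-C8 rises to a double bond. C4 now carries the bromine and two oxygens. At the transition state the reacting atoms form a ring of six atoms, with an endo arrangement.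

The step drawn here, read from left to right, is a hetero-Diels-Alder reaction of a diene with a heterodienophile.

The forecaster reasoned that an aldehyde and a furan would be a poorly matched pair. It reasoned that the carbonyl would be a weak dienophile. The bromine on C4 should slightly reduce the donor character of the diene. The cyano group should raise the electrophilicity of C1. The forecaster reasoned that the step would give up the furan ring's character and the carbonyl pi bond in exchange for two new single bonds. It concluded that the reaction would still release energy on balance.

Before any energy, a convention: unless something else is named, barriers are counted from the separated molecules and given in electronic energy, in the gas phase, at ωB97M-V/def2-TZVP//B3LYP-D3(BJ)/def2-SVP. The calculation gives a 23.3 kcal/mol barrier above the separated molecules, in electronic energy at ωB97M-V/def2-TZVP//B3LYP-D3(BJ)/def2-SVP in the gas phase. The blind forecast of 29.0 kcal/mol for the barrier in electronic energy above the separated molecules at ωB97M-V/def2-TZVP//B3LYP-D3(BJ)/def2-SVP in the gas phase came out 5.7 kcal/mol too high.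

The same saddle point can be quoted in other kinds of energy. The first correction brings a 24.4 kcal/mol barrier above the separated molecules, in electronic energy with zero-point energy at ωB97M-V/def2-TZVP//B3LYP-D3(BJ)/def2-SVP in the gas phase. Next stands a 23.8 kcal/mol barrier above the separated molecules, in enthalpy at ωB97M-V/def2-TZVP//B3LYP-D3(BJ)/def2-SVP in the gas phase. The count then reaches a 37.9 kcal/mol barrier above the separated molecules, in free energy (harmonic, 1 atm) at ωB97M-V/def2-TZVP//B3LYP-D3(BJ)/def2-SVP in the gas phase.

The treatment of low modes after Grimme places each vibration's entropy between that of a harmonic oscillator and that of a free rotor, closer to the rotor the softer the vibration, and it leaves zero-point energy and enthalpy harmonic. This treatment yields a 38.9 kcal/mol barrier above the separated molecules, in free energy (low modes after Grimme, 1 atm) at ωB97M-V/def2-TZVP//B3LYP-D3(BJ)/def2-SVP in the gas phase. A change of standard state brings a 36.0 kcal/mol barrier above the separated molecules, in free energy (harmonic, 1 M) at ωB97M-V/def2-TZVP//B3LYP-D3(BJ)/def2-SVP in the gas phase and a 37.0 kcal/mol barrier above the separated molecules, in free energy (low modes after Grimme, 1 M) at ωB97M-V/def2-TZVP//B3LYP-D3(BJ)/def2-SVP in the gas phase.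

The zero of the count can move as well, from the separated molecules to the minimum in which the two partners already lie together. From there the path shows a 29.3 kcal/mol barrier above the complex of the two partners, in electronic energy at ωB97M-V/def2-TZVP//B3LYP-D3(BJ)/def2-SVP in the gas phase. The same zero carries a 33.0 kcal/mol barrier above the complex of the two partners, in free energy (harmonic, 1 atm) at ωB97M-V/def2-TZVP//B3LYP-D3(BJ)/def2-SVP in the gas phase, and with the softer modes treated as above it carries a 31.7 kcal/mol barrier above the complex of the two partners, in free energy (low modes after Grimme, 1 atm) at ωB97M-V/def2-TZVP//B3LYP-D3(BJ)/def2-SVP in the gas phase.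

Last comes where the step leads. The step closes with a 7.5 kcal/mol reaction energy between the minima at the two ends of the path, in electronic energy at ωB97M-V/def2-TZVP//B3LYP-D3(BJ)/def2-SVP in the gas phase. Beside it stands a 15.8 kcal/mol reaction energy between the minima at the two ends of the path, in electronic energy at B3LYP-D3(BJ)/def2-SVP in the gas phase. The step also has a 1.6 kcal/mol reaction energy between the separate, relaxed molecules of the two sides, in electronic energy at ωB97M-V/def2-TZVP//B3LYP-D3(BJ)/def2-SVP in the gas phase. The blind forecast of -5.0 kcal/mol for the reaction energy in electronic energy between the separate, relaxed molecules of the two sides at ωB97M-V/def2-TZVP//B3LYP-D3(BJ)/def2-SVP in the gas phase came out 6.6 kcal/mol too low.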